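`N#Cc1cccc([C@H:6]2[CH:8]=[C:3](C(F)(F)F)[O:1]2)c1`

Take O1-C6 and the bonds around it: which have to be made and broken in `N#Cc1cccc([C@H:6]2[CH:8]=[C:3](C(F)(F)F)[O:1]2)c1>>N#Cc1cccc(/[CH:6]=[CH:8]/[C:3](C(F)(F)F)=[O:1])c1`? The step drawn here, read from left to right, is a four-electron ring opening of a 2H-oxete. O1-C6 breaks. Is any new pair of atoms joined on the right? None is: every bond between labelled atoms in the product already stands in the reactant. What of the pairs joined on both sides? C3-C8 drops to a single bond. C8-C6 rises to a double bond. O1-C3 rises to a double bond.

What is the molecule on the left? You have a four-membered ring of one oxygen and three carbons, in the order O1, C3, C8, C6, closed by the bond from C6 back to O1. The ring holds one carbon-carbon double bond, between C3 and C8, and C6 is a saturated stereocentre, drawn with a defined configuration. What sits on these atoms? C6 carries one hydrogen and a benzene ring, and on that benzene ring a cyano group stands meta to the point of attachment. C8 carries one hydrogen. C3 carries a trifluoromethyl group.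

And the molecule on the right? It is an open-chain enone with no stereocentre. C3 is now a ketone carbon, with O1 as its carbonyl oxygen, and it is joined to C8. The double bond between C8 and C6 is drawn trans: the benzene ring on C6 and the ketone carbon on C8 stand across from each other.

One set of geometries, optimised at B3LYP-D3(BJ)/def2-SVP, serves both levels; reaction energies are differences between the reactant and the product, each at its lowest located minimum; all energies are electronic energies in the gas phase. For this step the calculation gives a reaction energy of -32.1 kcal/mol at B3LYP-D3(BJ)/def2-SVP and of -26.7 kcal/mol at ωB97M-V/def2-TZVP; the shift is +5.4 kcal/mol. Over 319 counted steps of this class, shifts run from +2.6 kcal/mol to +5.8 kcal/mol in eight cases of ten, with a median of +4.3 kcal/mol; among those counted, this step lies inside that span. For a further step in this class, the estimate of the reaction energy at ωB97M-V/def2-TZVP is the value at B3LYP-D3(BJ)/def2-SVP plus 4.3 kcal/mol, allowing 1.7 kcal/mol, as far as that span reaches from the median; what the margin covers is the shift's spread among the counted steps, not the error of either level. This step by the rule: -32.1 kcal/mol plus 4.3 kcal/mol comes to -27.8 kcal/mol; at ωB97M-V/def2-TZVP the calculation gives -26.7 kcal/mol; the difference, 1.1 kcal/mol, is inside the margin.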